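Start with what sits on the reacting atoms in `Clc1ccc([C:4]2=[CH:9][CH2:1]C[CH2:7]2)cc1>>Clc1ccc([C:4]2=[CH:7]C[CH:1]=[CH:9]2)cc1.[H][H]`. The ring carbon C4 carries the para-chlorophenyl group and is double-bonded to C9, which carries one hydrogen. Next to C9 stands C1, a ring carbon with two hydrogens, one of them named H1. On the other side of C4 stands C7, also a ring carbon with two hydrogens, one of them named H7. C1 and C7 are both bonded to the one unlabelled ring carbon, a methylene group that stays unchanged across the arrow. The chlorine sits on the benzene ring, opposite the point of attachment, and none of the named atoms is bonded to it.

Count the ring as drawn and you get five carbons, with one double bond on the left and two on the right. The right side is a cyclopentadiene that still bears the aryl group, plus a free molecule of dihydrogen.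

Now the bookkeeping. Two carbon-hydrogen bonds break, and one new bond forms between the two hydrogens. C1 and C7 are not neighbours: the methylene group stands between them. H1 comes off C1, H7 comes off C7, and the hydrogen on C9 stays where it is. The ring's double bond has to move as well. In the product, C7 and C1 are the two ends of the diene, while C4 and C9 are its inner carbons, joined by a single bond. The chlorophenyl group stays on C4 throughout. The drawing shows one arrow and no intermediate between the two sides.

So what does it cost to pull dihydrogen out of this ring?

Energies are electronic, at B3LYP-D3(BJ)/def2-SVP; the barrier is counted from the minimum at the reactant end of the path; each number in a solvent rests on single points at the gas-phase geometries and is set against the gas phase; 0.5 kcal/mol or less counts as about the same. For the loss of H1 and H7 from the ring, the calculation finds a barrier of 61.2 kcal/mol in the gas phase. In the conductor-like model acetonitrile lowers the barrier by 0.6 kcal/mol and toluene lowers it by 0.3 kcal/mol: the second counts as about the same as in the gas phase. In SMD acetonitrile lowers the barrier by 0.3 kcal/mol and toluene leaves it unchanged to the tenth of a kcal/mol: both count as about the same as in the gas phase. For each solvent the two continuum models, the conductor-like one and SMD, give barriers within 0.5 kcal/mol of each other. Charges are IAO charges. The named atoms are the ring carbons C1, C4, C7 and C9 and the hydrogens H7 and H1: H1-C1 and C7-H7 break, H1-H7 forms, C1-C9 and C4-C7 rise to double bonds, and C9-C4 drops to a single bond. Signs aside, the named atoms bear 0.36 e less charge at the transition state than at the reactant end of the path. Of every 100 steps computed alike whose named atoms bear over 0.10 e less charge, signs aside, at the transition state, acetonitrile in the conductor-like model lowers the barrier in 31, leaves it about the same in 36 and raises it in 33: this step is one of the 31 with the lower barrier; in SMD acetonitrile leaves this step's barrier about the same.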